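Look at the step as drawn, `O=c1o[cH:4][cH:8][c:9](-c2ccccc2)[cH:3]1.CS[C:6]#[CH:5]>>CS[C:6]1=[CH:5][C@@H:3]2C(=O)O[C@H:4]1[CH:8]=[C:9]2c1ccccc1`, and ask what sits on or next to each reacting atom. As drawn, from left to right, this step is a Diels-Alder reaction of a 2-pyrone with an alkyne.

What do you have on the left? The first molecule is a six-membered ring of five carbons and one oxygen, and a carbonyl carbon is bonded to that ring oxygen. C3 carries one hydrogen and is bonded to the carbonyl carbon. C4 carries one hydrogen and is bonded to the ring oxygen. Between them lie C9, which carries a phenyl group, and C8, which carries a hydrogen. The second molecule is a small alkyne: C6 carries a methylthio group, C5 carries a hydrogen, and a triple bond joins the two.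

Which bonds are new? C3-C5 forms, and C4-C6 forms. The hydrogen-bearing end of the alkyne is thus joined to the carbon next to the carbonyl group, and the sulfur-bearing end to the carbon next to the ring oxygen. Which bonds are gone? No connection between two atoms is lost. C3-C9 drops to a single bond, C8-C4 drops to a single bond, and C9-C8 rises to a double bond. C5-C6 is a double bond on the product side.

And what stands on the right? The product, `CS[C:6]1=[CH:5][C@@H:3]2C(=O)O[C@H:4]1[CH:8]=[C:9]2c1ccccc1`, is a bridged bicyclic lactone. C3 and C4 are its bridgeheads, each with one hydrogen, and three two-atom bridges join them: C5 and C6, C8 and C9, and the carbonyl carbon with the ring oxygen. Each bridgehead is a stereocentre, bonded to four different groups.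

One set of geometries, optimised at B3LYP-D3(BJ)/def2-SVP, serves both levels; each reaction energy is taken between the separate, relaxed molecules of the two sides; the comparison is of electronic energies in the gas phase.

This step's reaction energy is -31.8 kcal/mol at B3LYP/def2-SVP and -40.7 kcal/mol at B3LYP-D3(BJ)/def2-SVP, a shift of -8.9 kcal/mol.

In this class, with 389 steps counted, the shift has a median of -9.0 kcal/mol, eight of ten from -10.6 kcal/mol to -7.8 kcal/mol; among those counted, this step lies inside that span.

For a further step in this class, take 9.0 kcal/mol off its reaction energy at B3LYP/def2-SVP to estimate the one at B3LYP-D3(BJ)/def2-SVP, usually to within 1.6 kcal/mol, that span's farthest reach from its median; the margin is on the shift between the two levels alone, not on how accurate either level is.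

Worked on this step, -31.8 kcal/mol less 9.0 kcal/mol makes -40.8 kcal/mol; the value computed at B3LYP-D3(BJ)/def2-SVP is -40.7 kcal/mol, a gap of 0.1 kcal/mol, inside the margin.

How often such an estimate holds was counted on some computed cases of the class; for further cases it may hold less often.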